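Which bonds have to be made and broken when this ketone gives carbon monoxide and a diene: `Fc1c(F)c(F)c([C:4]2=[CH:1][CH2:2][C:3](=[O:9])[CH2:7]2)c(F)c1F>>[O+:9]#[C-:3].Fc1c(F)c(F)c([C:4]([CH:1]=[CH2:2])=[CH2:7])c(F)c1F`?

The step drawn here, read from left to right, is a cheletropic loss of carbon monoxide from a cyclic ketone to a diene.

Two bonds break, C2-C3 and C7-C3, and both of them end at C3. No bond forms between atoms that are apart in the ketone; the other changes are changes of order along bonds already drawn. C2-C1 rises to a double bond. C4-C7 rises to a double bond. C1-C4 drops to a single bond. C3-O9, a double bond in the ketone, rises to a triple bond in carbon monoxide.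

Now look at who carries what in the ketone. It has a ring of five atoms: going round, C4, C1, C2, C3 and C7, with C7 bonded back to C4. C3 is the carbonyl carbon, O9 is its oxygen, and it bears no hydrogen. Its two ring neighbours, C2 and C7, each bear two hydrogens. C1 bears one hydrogen. C4 bears no hydrogen; its substituent is a pentafluorophenyl group, a benzene ring with fluorine on each of its five other carbons. None of the bonds of that group stands among those that change.

On the right of the arrow, C3 and O9 stand apart as carbon monoxide, with a formal negative charge on C3 and a formal positive charge on O9. The five-membered ring is gone, and the four remaining carbons form an open chain: C7 and C2 are now methylene ends, and C4 bears the pentafluorophenyl group.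

Both barriers count from the reactant at its lowest located minimum, at B3LYP-D3(BJ)/def2-SVP in the gas phase, with geometries and harmonic frequencies of that level; in this class one molecule passes through the saddle point. Zero-point energy is what a molecule's vibrations keep at absolute zero; a barrier takes in its change from starting point to saddle point. A correction of -2.4 kcal/mol leads from 54.0 kcal/mol in electronic energy to 51.6 kcal/mol with zero-point energy. 383 reactions of the class are counted: their median correction is -2.5 kcal/mol, and four of five run from -2.8 kcal/mol to -2.3 kcal/mol. For a further reaction of the class: its electronic barrier less 2.5 kcal/mol, margin 0.3 kcal/mol: enough in at least four of five counted reactions. Here: 54.0 kcal/mol less 2.5 kcal/mol leaves 51.5 kcal/mol, against 51.6 kcal/mol computed: 0.1 kcal/mol apart, inside the margin.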